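Take the drawing as it stands: `C1c2c(NC(=O)N1C(C)([C:9](=O)[O-:5])C)cc(c(F)c2)C(F)(F)F.[CH3:8][Br:1]>>[O:5]([C:9](=O)C(C)(C)N1C(Nc2c(C1)cc(c(c2)C(F)(F)F)F)=O)[CH3:8].[Br-:1]`. What can be read from it? In the substrate, O5 bears the formal negative charge and is bonded to C9, which also carries a doubly bonded oxygen. C9 is attached to a carbon with two methyl groups and a ring nitrogen. That nitrogen belongs to a six-membered ring, where it and a second nitrogen flank a carbonyl group. The benzene ring fused to this ring carries a fluorine and a trifluoromethyl group. The other partner, the bromomethane, is simpler: C8 has three hydrogens and Br1, and nothing else.

Which bonds have to change? O5-C8 forms and C8-Br1 breaks. In kind, the step is a substitution of halide by a carboxylate. The drawing gives connectivity, and a sceptic asks what it leaves open: what do the two bonds look like at the saddle point, how much bonding does each hold there, and how high is the barrier?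

Lengths need a scale, and the two drawn sides supply it, with a C8-Br1 separation of 1.97 Å in the path's first minimum and O5-C8 measuring 1.45 Å at the end of the path. The saddle point shows lengths of 2.01 Å for O5-C8 and 2.40 Å for C8-Br1 at the transition state.

A length alone leaves the amount of bonding open, so what has to be known next is a bond order. For that question, the charges and the Wiberg bond orders are from GFN2-xTB. The transition state has an O5-C8 bond order of 0.32 in the transition structure and a C8-Br1 bond order of 0.58.

What about the bond between O5 and the carbon of the carboxylate? O5 is bonded to C9 on both sides of the drawing, so the drawing alone says nothing more about it. The calculation returns a C9-O5 bond order of 1.41.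

Which partner gives electrons? In the calculation, the substrate has given up charge at the saddle point. On the other side, the bromomethane has taken up charge at the transition state.

One question remains open, and it is the one the structures cannot settle: what is the barrier? The origin of both geometries and energies is a neural network potential, OrbMol v2. In what comes now, the scale is gas-phase free energy (298 K, 1 atm, low modes after Grimme), from the two partners' complex, if nothing else is said. For this step the calculation gives a 15.5 kcal/mol barrier. One starting conformer stands behind the barrier. The potential aims to copy ωB97M-V/def2-TZVPD.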